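`C/[CH:2]=[CH:5]/Br.Fc1c(F)c(F)c([C:9](=[O:3])[O:6][OH:7])c(F)c1F`

Notes to self on this step.

C2 carries a methyl group and C5 carries a bromine, and the two carbons share the double bond of `C/C=C/Br`. In `[O:3]=[C:9]([O:6][OH:7])c1c(F)c(F)c(F)c(F)c1F` a ring with five fluorine atoms sits on C9, C9 holds the carbonyl oxygen O3 and the peroxy oxygen O6, and O6 leads on to O7, which ends in H7. The full reaction as drawn: `C/[CH:2]=[CH:5]/Br.Fc1c(F)c(F)c([C:9](=[O:3])[O:6][OH:7])c(F)c1F>>C[C@@H:2]1[C@@H:5](Br)[O:7]1.Fc1c(F)c(F)c([C:9]([OH:3])=[O:6])c(F)c1F`. As drawn, from left to right, this step is an epoxidation of an alkene by a peracid (the Prilezhaev reaction). Comparing the two sides, C2-O7 and C5-O7 form. H7-O3 forms as well, while O7-H7 and O7-O6 break. On the right, `C[C@H]1O[C@@H]1Br` holds a three-membered ring.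

The forecaster reasoned that the barrier should come from a balance: an electron-deficient alkene against a strongly activated peracid. The forecaster thought that H7 would stay on O7 at the transition state. It reasoned that H7 would hop to O3 only once the new oxygen bonds were in place, so O7-O6 should change first and H7-O3 afterward. The forecaster expected one transition state with two recognisable stages along the path. The forecaster pictured partly formed carbon-oxygen bonds at the transition state, and it concluded that the transition state would be early.

Now along the path. For these notes, energies are given in electronic energy at B3LYP-D3(BJ)/def2-SVP in the gas phase and a barrier is counted from the complex of the two partners, unless something else is named. Also, by bond order is meant the Wiberg bond order in the IAO basis.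

Take O7 and its contacts with C2, C5, H7 and O6: 4% into the stretch of the path in which the bonds change, the electronic energy at B3LYP-D3(BJ)/def2-SVP in the gas phase stands at 10.3 kcal/mol above the complex of the two partners; C2-O7 is 2.30 Å long (bond order 0.07), C5-O7 is 2.52 Å long (0.06), H7-O3 is 1.75 Å long (0.09), O7-H7 is 0.99 Å long (0.76), O7-O6 is 1.52 Å long (0.88).

Where does the transition state lie? The transition state lies at 34% of the stretch of the path in which the bonds change. The blind forecast that the transition state would be early holds: judged by how far the bond changes have come at the transition state, 26% on average (under 40% early, over 60% late), the transition state is early; the per cent of the stretch says where it lies on the way, which is another measure.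

For its height, the calculation gives a barrier that comes to 27.3 kcal/mol above the complex of the two partners, in electronic energy at ωB97M-V/def2-TZVP//B3LYP-D3(BJ)/def2-SVP in the gas phase. Beside it stands a barrier that comes to 18.2 kcal/mol above the complex of the two partners, in electronic energy at B3LYP-D3(BJ)/def2-SVP in the gas phase. The blind forecast of 13.0 kcal/mol for the barrier in electronic energy above the complex of the two partners at B3LYP-D3(BJ)/def2-SVP in the gas phase lies 5.2 kcal/mol under the calculated value.

Do the bonds change together or one after the other? The blind forecast that O7-O6 would change before H7-O3 along the path holds: along the path H7-O3 lags behind O7-O6. O7-O6 has made half of its change by 36% of the stretch of the path in which the bonds change, and H7-O3 has made half of its change by 84% of that stretch. At H7, along the path H7-O3 and O7-H7 change together. Then the two carbons: along the path C5-O7 lags behind C2-O7, and C2-O7 has made half of its change by 42% of the stretch of the path in which the bonds change.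

And the shape of the path? The blind forecast that the path would run in two stages does not hold: the path has a single stage.

Back to O7 and the same contacts: 50% into the stretch of the path in which the bonds change, the electronic energy at B3LYP-D3(BJ)/def2-SVP in the gas phase stands at 15.3 kcal/mol above the complex of the two partners; C2-O7 is 1.78 Å long (bond order 0.55), C5-O7 is 2.11 Å long (0.35), H7-O3 is 1.63 Å long (0.16), O7-H7 is 1.02 Å long (0.70), O7-O6 is 1.98 Å long (0.31). The point at 50% of that stretch is not the path's end: its energy stands 72.2 kcal/mol above the minimum at the product end of the path. Overall the step has a reaction energy of -56.9 kcal/mol between the minima at the two ends of the path, in electronic energy at B3LYP-D3(BJ)/def2-SVP in the gas phase.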